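`O=[C:9]1[CH2:6][CH:7]=[CH:8][C@H:1](C2CCCC2)[O:2]1>>O=[C:9]=[O:2].C1CCC(/[CH:1]=[CH:8]\[CH:7]=[CH2:6])C1`

`N#Cc1cccc([C@H:1]2[CH:8]=[CH:7][CH2:6][C:9](=O)[O:2]2)c1>>N#Cc1cccc(/[CH:1]=[CH:8]\[CH:7]=[CH2:6])c1.O=[C:9]=[O:2]`

The two reactions drawn here belong to one class: read from left to right, each is a retro-hetero-Diels-Alder loss of carbon dioxide from a 3,6-dihydro-2-pyranone to a diene.

The cyclopentyl member and the 3-cyanophenyl member share everything but one group. Each starts from a six-membered cyclic ester. Going round the ring, C1 carries one hydrogen and the group and is bonded to the ring oxygen O2. O2 is bonded to the carbonyl carbon C9, and C9 to the methylene carbon C6. C6 is bonded to C7, C7 is double-bonded to C8, and C8 closes the ring at C1.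

In both reactions two bonds break, C6-C9 and C1-O2, and no new link between atoms forms. The remaining bonds are redrawn: C6-C7 rises to a double bond, C8-C1 rises to a double bond, C7-C8 drops to a single bond, and O2-C9 rises to a double bond.

The one change sits on C1. In the cyclopentyl member, C1 carries a saturated five-membered carbon ring, joined through one of its ring carbons. In the 3-cyanophenyl member, C1 carries a benzene ring with a cyano group meta to the point of attachment. Either way the group stands directly on a reacting atom, one that loses its bond to O2. The cyano group itself stands further off, on the benzene ring.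

Each reaction gives two products. One is carbon dioxide, built from C9, O2 and the carbonyl oxygen. The other is a diene running through C6, C7, C8 and C1, with a bare methylene end at C6 and the group still on C1.

At 1.0 kcal/mol or less a gap counts as too close to call; no structure is optimised anew for either level: the geometries are those of B3LYP-D3(BJ)/def2-SVP; the numbers compared are electronic energies in the gas phase; the two barriers have the same kind of zero: the reactant at its lowest located minimum.

The barriers at B3LYP-D3(BJ)/def2-SVP are 43.4 kcal/mol for the cyclopentyl member and 38.3 kcal/mol for the 3-cyanophenyl member; between the two lies a gap of 5.1 kcal/mol, the 3-cyanophenyl member being the lower.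

The cyclopentyl member comes to a barrier of 39.8 kcal/mol at B3LYP-D3(BJ)/def2-TZVP, the 3-cyanophenyl member to one of 35.3 kcal/mol; between the two lies a gap of 4.5 kcal/mol, the 3-cyanophenyl member being the lower.

Going from B3LYP-D3(BJ)/def2-SVP to B3LYP-D3(BJ)/def2-TZVP, the barrier of the cyclopentyl member moves by -3.6 kcal/mol, that of the 3-cyanophenyl member by -3.0 kcal/mol; with its sign, as the 3-cyanophenyl member's barrier less the cyclopentyl member's, the gap reads -5.1 kcal/mol and then -4.5 kcal/mol: a move of 0.6 kcal/mol.

Across 387 counted pairs of 306 reactions in this class, barriers move by 3.0 kcal/mol in the median, gaps by 0.4 kcal/mol, each taken without its sign; in eight of ten pairs the gap moves by 0.8 kcal/mol at most; counted over the 267 pairs whose gap is called at B3LYP-D3(BJ)/def2-SVP: the same order at B3LYP-D3(BJ)/def2-TZVP in 244, the other order in none, too close to call in 23; this pair is among those counted.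

With a further pair of the class in view, the gap at B3LYP-D3(BJ)/def2-TZVP is estimated as the gap at B3LYP-D3(BJ)/def2-SVP, plus or minus 0.8 kcal/mol in eight cases of ten; against a gap's 0.4 kcal/mol, a barrier's own median move is 3.0 kcal/mol: twice as much or more; the 0.8 kcal/mol comes from the spread of the gaps' moves and says nothing of the error of either level.

This pair's gap moves by 0.6 kcal/mol, within the allowance of 0.8 kcal/mol; the 3-cyanophenyl member has the lower barrier at B3LYP-D3(BJ)/def2-SVP and at B3LYP-D3(BJ)/def2-TZVP alike: the order holds.

How often such an estimate holds was counted on some computed cases of the class; for further cases it may hold less often.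

B3LYP-D3(BJ)/def2-TZVP puts the barriers too low: on the same geometries ωB97M-V/def2-TZVP gives 49.7 kcal/mol for the cyclopentyl member and 46.0 kcal/mol for the 3-cyanophenyl member.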